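Which groups sit on the reacting atoms? The chain `C/[N:9]=[N+:8](\C)[N-:6]C(=O)OC` has three nitrogens in a row. The end nitrogen N6 carries a methoxycarbonyl group and a formal minus charge, the central nitrogen N8 carries a methyl group and a formal plus charge, and the other end nitrogen N9 carries a methyl group and is joined to N8 by a double bond. The second molecule, `[CH2:1]=[CH:2]OC(C)=O`, has a carbon-carbon double bond with two carbons of different kinds: C2 bears one hydrogen and the oxygen of an acetate group, and C1 is a bare methylene end.

Which atom meets which? The reaction as drawn is `COC(=O)[N-:6]/[N+:8](C)=[N:9]/C.CC(=O)O[CH:2]=[CH2:1]>>COC(=O)[N:6]1[N:8](C)[N:9](C)[CH2:1][C@@H:2]1OC(C)=O`. Two new bonds appear in the same step: N9-C1 forms, joining the methylene end to the methyl-bearing nitrogen, and N6-C2 forms, joining the acetate-bearing carbon to the nitrogen with the methoxycarbonyl group.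

What becomes of the double bonds? N9-N8 drops to a single bond, and C1-C2 drops to a single bond. The drawn structures show no bond that breaks outright: every atom keeps the neighbours it started with and gains or keeps what the two new bonds give it.

What does the product look like? The structure `COC(=O)[N:6]1[C@@H:2](OC(C)=O)[CH2:1][N:9](C)[N:8]1C` contains a five-membered ring of three nitrogens and two carbons, and it bears no formal charges. The three nitrogens still stand in a row, each with its original group, and the acetate group remains on C2, which is a drawn stereocentre.

How high is the saddle point between these two sides? Its shape is endo.

Energies are electronic, at B3LYP-D3(BJ)/def2-SVP; the barrier is counted from the complex of the two partners; each number in a solvent rests on single points at the gas-phase geometries and is set against the gas phase; 0.5 kcal/mol or less counts as about the same. The calculation gives a barrier of 16.0 kcal/mol in the gas phase.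

For acetonitrile, the conductor-like model raises the barrier by 1.6 kcal/mol; SMD raises it by 1.3 kcal/mol. For toluene, the conductor-like model raises the barrier by 0.9 kcal/mol; SMD leaves it unchanged to the tenth of a kcal/mol: the second counts as about the same as in the gas phase. Acetonitrile leaves the barrier 0.7 kcal/mol above where toluene leaves it, both in the conductor-like model.

Charges are IAO charges. The labelled atoms are N6, N8 and N9 of the nitrogen chain and C1 and C2 of the carbon-carbon double bond, and at them N9-C1 and N6-C2 form and N9-N8 and C1-C2 each drop to a single bond. The labelled atoms bear 0.28 e less charge, whatever its sign, at the transition state than at the reactant end of the path. Of every 100 steps computed alike whose labelled atoms bear over 0.10 e less charge, signs aside, at the transition state, acetonitrile in the conductor-like model lowers the barrier in 31, leaves it about the same in 35 and raises it in 34: this step is one of the 34 with the higher barrier; in SMD acetonitrile raises this step's barrier.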